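The dipole `[CH2-:2]/[N+:5](C)=[CH:8]\[C:6](C)=O` carries an acetyl group on C8, a methyl group on N5 and an unsubstituted methylene end, C2. Its partner in one reaction is the alkene `[CH2:3]=[CH:4]CC#N`, whose C4 bears a cyanomethyl group; in the other it is the alkene `[CH2:3]=[CH:4]C`, whose C4 bears a methyl group. In both alkenes C3 is a terminal methylene carbon. With its reacting atoms labelled, the cyanomethyl member is drawn as `C/[N+:5]([CH2-:2])=[CH:8]/[C:6](C)=O.N#CC[CH:4]=[CH2:3]>>C[N:5]1[CH2:2][C@H:4](CC#N)[CH2:3][C@@H:8]1[C:6](C)=O`. The bonds C8-C3 and C2-C4 form, and C3-C4 and N5-C8 each drop to a single bond. The drawn product `C[C:6](=O)[C@H:8]1[CH2:3][C@@H:4](CC#N)[CH2:2][N:5]1C` holds a five-membered ring of four carbons and one nitrogen. The one change sits on C4, an atom that gains a bond. Within the cyanomethyl group, the cyano group stands one carbon away from C4.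

The forecaster reasoned that the cyano group would act on the alkene inductively, with no conjugation to it. That pull should lower the orbital energies of the alkene and bring its acceptor orbital closer to the donor orbital of the dipole. The forecaster expected the cyanomethyl member to have the lower barrier, and it guessed a definite size for the gap.

What follows is electronic energy at ωB97M-V/def2-TZVP on geometries from B3LYP-D3(BJ)/def2-SVP in the gas phase, with each barrier counted from the separated molecules, wherever nothing else is named. The blind forecast that the cyanomethyl member would have the lower barrier holds: the barrier in electronic energy above the separated molecules at ωB97M-V/def2-TZVP//B3LYP-D3(BJ)/def2-SVP in the gas phase for the methyl member, 5.9 kcal/mol, is higher than that for the cyanomethyl member, 4.0 kcal/mol. For the size of the gap, the blind forecast of 1.5 kcal/mol for the gap by which the cyanomethyl member would lie below the other, both barriers taken in electronic energy above the separated molecules at ωB97M-V/def2-TZVP//B3LYP-D3(BJ)/def2-SVP in the gas phase, came out 0.4 kcal/mol too small, which counts as a hit. Set side by side, the barrier in electronic energy above the separated molecules at ωB97M-V/def2-TZVP//B3LYP-D3(BJ)/def2-SVP in the gas phase of the cyanomethyl member lies 1.9 kcal/mol below that of the methyl member.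

The transition state of the cyanomethyl member is exo, with the acetyl carbonyl group s-cis to the N5-C8 double bond, and the transition state of the methyl member is exo, with that group also s-cis. The bond to ask about next is C2-C4, which forms at the carbon bearing the varied group, and then C8-C3, which forms at the terminal carbon. By bond order is meant the Wiberg bond order in the IAO basis, by charge the IAO charge, at B3LYP-D3(BJ)/def2-SVP. The two members are about the same in the mean share of their change in bond order that the two forming bonds have made, the charge on C8, the charge on C2, the charge on C3, the charge on C4 and the synchronicity, all at the transition state. As for the place on the path, the transition state is early in both members.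

The step ends at the ring product, with a reaction energy for the cyanomethyl member of -57.9 kcal/mol in electronic energy between the separate, relaxed molecules of the two sides at ωB97M-V/def2-TZVP//B3LYP-D3(BJ)/def2-SVP in the gas phase. Beside it stands a reaction energy for the methyl member of -56.9 kcal/mol in electronic energy between the separate, relaxed molecules of the two sides at ωB97M-V/def2-TZVP//B3LYP-D3(BJ)/def2-SVP in the gas phase. Read on the geometries' own terms, the barrier in electronic energy above the separated molecules at B3LYP-D3(BJ)/def2-SVP in the gas phase for the cyanomethyl member, -0.2 kcal/mol, is lower than that for the methyl member, 2.0 kcal/mol.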